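Start with what the drawn structures settle, and with nothing else. The nitrone `[CH2:1]=[N+:4]([O-:5])C1CC1` carries a cyclopropyl group on N4, has O5 with a formal negative charge next to that nitrogen, and ends in a bare methylene carbon, C1. The alkene `[CH2:2]=[CH:7]CC#N` has two unlike ends: C2 is a bare methylene end, and C7 bears the cyanomethyl group, whose cyano group stands one saturated carbon away from the double bond.

Which end of the alkene meets which end of the nitrone? Two orientations exist. In one, C1-C7 and O5-C2 form, as in `C1CC1[N+:4](=[CH2:1])[O-:5].N#CC[CH:7]=[CH2:2]>>N#CC[C@H:7]1[CH2:1][N:4](C2CC2)[O:5][CH2:2]1`, and C7 ends up next to C1 in the new ring. In the other, C1-C2 and O5-C7 form, as in `C1CC1[N+:4](=[CH2:1])[O-:5].N#CC[CH:7]=[CH2:2]>>N#CC[C@H:7]1[O:5][N:4](C2CC2)[CH2:1][CH2:2]1`, and C7 ends up bonded to O5. In either orientation C1-N4 drops to a single bond, and the alkene bond between C7 and C2 drops to a single bond. The reacting atoms form a ring of five atoms at the transition state. Each orientation comes in two forms, named exo and endo, and that makes four paths from one pair of molecules: exo and endo substituted carbon at carbon, ending in `N#CC[C@@H]1CON(C2CC2)C1` and `N#CC[C@H]1CON(C2CC2)C1`, and exo and endo substituted carbon at oxygen, both ending in `N#CC[C@@H]1CCN(C2CC2)O1`. The products drawn for the paths with the substituted carbon at carbon are mirror images, but the hand shown is arbitrary: every path gives both enantiomers of its product.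

What should one expect from the structures alone? The forecaster reasoned that C1 would be the larger end of the nitrone and would prefer to bond to the unsubstituted carbon C2. It reasoned that the small oxygen O5 would accept C7. The forecaster thought that the cyano group would exert no strong pull on the double bond because a saturated carbon would insulate it. The forecaster expected that both paths with the substituted carbon at oxygen would lie below both paths with it at carbon. The forecaster judged that exo would keep the cyanomethyl group away from the cyclopropyl group on N4. Exo should then lie below endo within each pair.

The level is ωB97M-V/def2-TZVP//B3LYP-D3(BJ)/def2-SVP in the gas phase and the energies are given in electronic energy, unless something else is named; a barrier is counted from the separated molecules. As for the four barriers, the blind forecast that the barriers would rise in the order the exo substituted carbon at oxygen path, the endo substituted carbon at oxygen path, the exo substituted carbon at carbon path and the endo substituted carbon at carbon path does not hold: in rising order of the barrier in electronic energy above the separated molecules at ωB97M-V/def2-TZVP//B3LYP-D3(BJ)/def2-SVP in the gas phase: the exo substituted carbon at oxygen path, 9.2 kcal/mol; the endo substituted carbon at carbon path, 12.3 kcal/mol; the exo substituted carbon at carbon path, 13.7 kcal/mol, and the endo substituted carbon at oxygen path, 13.9 kcal/mol, about the same.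

That leaves open what the four saddle points look like. What has to be known next is how long the forming bonds are and how far they have come. Bond orders are Wiberg bond orders in the IAO basis, at B3LYP-D3(BJ)/def2-SVP.

Take the two paths that join C1 to C7. The optimised exo structure shows lengths of 2.12 Å for C1-C7 and 2.10 Å for O5-C2 at the transition state of the exo substituted carbon at carbon path, beside a synchronicity of 0.94 at the transition state of the exo substituted carbon at carbon path. How much of the bonding has been made there? The two forming bonds have made 42% of their change in bond order on average at the transition state of the exo substituted carbon at carbon path. Are the two bonds level with each other? At the transition state of the exo substituted carbon at carbon path, C1-C7 and O5-C2 are about equally far along. And where does the saddle point stand on the path? The transition state of the exo substituted carbon at carbon path is central. The endo structure of this orientation has lengths of 2.10 Å for C1-C7 and 2.09 Å for O5-C2 at the transition state of the endo substituted carbon at carbon path, beside a synchronicity of 0.93 at the transition state of the endo substituted carbon at carbon path. The two forming bonds have made 42% of their change in bond order on average at the transition state of the endo substituted carbon at carbon path, and the transition state of the endo substituted carbon at carbon path is central.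

Do the paths that join O5 to C7 look any different? The exo structure there has lengths of 2.10 Å for C1-C2 and 2.14 Å for O5-C7 at the transition state of the exo substituted carbon at oxygen path, beside a synchronicity of 0.88 at the transition state of the exo substituted carbon at oxygen path. The two forming bonds have made 40% of their change in bond order on average at the transition state of the exo substituted carbon at oxygen path, and the transition state of the exo substituted carbon at oxygen path is central. Its endo counterpart has lengths of 2.13 Å for C1-C2 and 2.12 Å for O5-C7 at the transition state of the endo substituted carbon at oxygen path, beside a synchronicity of 0.90 at the transition state of the endo substituted carbon at oxygen path. The two forming bonds have made 40% of their change in bond order on average at the transition state of the endo substituted carbon at oxygen path, and the transition state of the endo substituted carbon at oxygen path is early.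

Now back to the energies, where each comparison needs stating exactly. Which two paths does the calculation set against each other? The exo substituted carbon at oxygen path is favoured over the endo substituted carbon at carbon path, of the paths computed, and the barrier in electronic energy above the separated molecules at ωB97M-V/def2-TZVP//B3LYP-D3(BJ)/def2-SVP in the gas phase of the exo substituted carbon at oxygen path lies 3.1 kcal/mol below that of the endo substituted carbon at carbon path. How wide is the spread over all four? The calculation has a range of 4.7 kcal/mol between the lowest and the highest value of the barrier in electronic energy above the separated molecules at ωB97M-V/def2-TZVP//B3LYP-D3(BJ)/def2-SVP in the gas phase in the series. The exo and endo paths at oxygen share the product `N#CC[C@@H]1CCN(C2CC2)O1`, and the barrier in electronic energy above the separated molecules at ωB97M-V/def2-TZVP//B3LYP-D3(BJ)/def2-SVP in the gas phase of the endo substituted carbon at oxygen path lies 4.7 kcal/mol above that of the exo substituted carbon at oxygen path.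

What do the products themselves contribute? In rising order of the reaction energy in electronic energy between the separate, relaxed molecules of the two sides at ωB97M-V/def2-TZVP//B3LYP-D3(BJ)/def2-SVP in the gas phase: the endo substituted carbon at oxygen path, -37.2 kcal/mol, and the exo substituted carbon at oxygen path, -37.2 kcal/mol, about the same; the endo substituted carbon at carbon path, -34.0 kcal/mol, and the exo substituted carbon at carbon path, -34.0 kcal/mol, about the same. Does the reaction energy go along with the barrier here? Among the four paths, in two of the three pairs that differ in both, the lower barrier in electronic energy above the separated molecules at ωB97M-V/def2-TZVP//B3LYP-D3(BJ)/def2-SVP in the gas phase goes with the lower reaction energy between the separate, relaxed molecules of the two sides, in the other one with the higher: the two do not go one way together; in two further pairs the barrier differs though the reaction energy does not.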